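How much does the barrier of this step depend on the kind of calculation, and what do I allow for on a next step of its kind? Start with the groups on the reacting atoms, as the drawing gives them: `N/[CH:7]=[CH:2]\[CH:4](N)[NH2:8]>>N[CH:7]1[CH:2]([NH2:8])[CH:4]1N`. The class of this step gathers steps that start from one molecule, drawn from two public data sets and recomputed alike, in each of which, as here, a carbon-carbon bond forms, a carbon-nitrogen bond forms, a carbon-nitrogen bond breaks and a carbon-carbon double bond becomes a single bond. Of a structure only the changing bonds, and which of them have an atom in common, decide on membership; 10 non-hydrogen atoms is the largest member's size. The reactant is one open chain of three carbons, C7, C2 and C4. C7 carries an amino group and one hydrogen, and a double bond joins it to C2. C2 carries one hydrogen and is singly bonded to C4. C4 carries one hydrogen and two amino groups, and the nitrogen of one of these is the labelled N8. C4-N8 breaks and N8-C2 forms. C4-C7 forms, and C2-C7 drops to a single bond. At the saddle point the reacting atoms C2, C4, C7 and N8 form a ring of four atoms. The product `N[CH:7]1[CH:2]([NH2:8])[CH:4]1N` is a three-membered carbon ring of C2, C4 and C7, in which each ring carbon bears one amino group and one hydrogen, the amino group on C2 being that of N8. Both barriers are electronic energies in the gas phase, counted from the minimum at the reactant end of the path, on geometries from B3LYP-D3(BJ)/def2-SVP. Between B3LYP/def2-SVP and B3LYP-D3(BJ)/def2-SVP this step's barrier moves by +0.2 kcal/mol: from 67.2 kcal/mol to 67.4 kcal/mol. Eight of ten of the 182 steps of its class computed alike show a move between -1.8 kcal/mol and +0.2 kcal/mol, with a median of -0.7 kcal/mol: this step lies at the upper edge of that span. The class moves by -0.7 kcal/mol in the median, by less than its allowance; on a single step the median may help or not; the barrier at B3LYP-D3(BJ)/def2-SVP of a next step computed alike is estimated by its barrier at B3LYP/def2-SVP with the class's median added, give or take 1.1 kcal/mol: it held in eight of ten or more of these steps. Left as it stands, this step's 67.2 kcal/mol at B3LYP/def2-SVP lies 0.2 kcal/mol from its barrier at B3LYP-D3(BJ)/def2-SVP; adding the median gives 66.5 kcal/mol and leaves 0.9 kcal/mol: within the allowance; on this step the median added makes the miss larger, not smaller. The 182 steps counted include this step.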